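The forecaster could see the drawn structures, the list of bonds that change and the boat shape asked for; no energy, length or bond order was on view. The starting diene is `OC[C@H:5]([CH2:6][CH:2]=[CH2:4])[CH:8]=[CH2:7]` and the product is `OC/[CH:5]=[CH:8]/[CH2:7][CH2:4][CH:2]=[CH2:6]`. Reading one against the other, C6-C5 breaks and C4-C7 forms between the two alkene ends. C2-C6 and C5-C8 each rise to a double bond. C4-C2 and C8-C7 each drop to a single bond. The six reacting carbons make up a ring of six atoms at the transition state, in the boat shape. The hydroxymethyl group hangs on C5, outside that ring.

The forecaster reasoned that six electrons would move round the ring in one go. It reasoned that the hydroxyl oxygen sat apart from the reacting frame and would count only as a remote substituent. The forecaster thought that the swap of alkene types would give a small push toward the product, so the transition state should sit about midway along the path. For the barrier, the forecaster argued that the boat would cost extra against a chair of the same diene, and that an unactivated diene of this kind should already have a tall climb. On the lengths, the forecaster assumed that the hydroxymethyl group would steady some radical-like character on C5 as the old bond loosened. The breaking bond was therefore expected to be stretched further than the forming bond was closed up. The forecaster pictured boat transition states as open ones, and both partial bonds were expected to be long.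

Now to the optimised saddle point, starting with geometry. The new bond appears with a C4-C7 distance of 2.27 Å at the transition state. For this contact, the forecast of 2.05 Å for C4-C7 is 0.22 Å shorter than the calculated value. The old bond starts from a C6-C5 distance of 1.55 Å at the reactant end of the path and stands at a C6-C5 distance of 2.26 Å at the transition state. The forecast of 2.20 Å for C6-C5 is 0.06 Å shorter than the calculated value and counts as a hit.

The next question is how far the bonds have come, and here the charges are IAO charges and the bond orders are of Wiberg's kind, in the IAO basis, at B3LYP-D3(BJ)/def2-SVP. The calculation finds that C4-C7 has made 37% of its change in bond order at the transition state, while C6-C5 has made 61% of its change in bond order. Over the pair, the two forming and breaking bonds have made 49% of their change in bond order on average. As to where the saddle point lies on the path, the blind forecast that the transition state would be central holds: the saddle point is central.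

That leaves the height of the climb. For the energies, what follows is electronic energy at ωB97M-V/def2-TZVP on geometries from B3LYP-D3(BJ)/def2-SVP in the gas phase wherever nothing else is named, with each barrier counted from the reactant at its lowest located minimum. The boat route comes with a barrier of 48.1 kcal/mol in electronic energy above the reactant at its lowest located minimum at ωB97M-V/def2-TZVP//B3LYP-D3(BJ)/def2-SVP in the gas phase. Against that number, the blind forecast of 40.0 kcal/mol for the barrier in electronic energy above the reactant at its lowest located minimum at ωB97M-V/def2-TZVP//B3LYP-D3(BJ)/def2-SVP in the gas phase lies 8.1 kcal/mol under the calculated value.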